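In the step `[H]/[N:1]=[C:9](\N)[CH2:4][CH:7](N)[CH2:6]C>>N[C:9]([NH2:1])=[CH2:4].C/[CH:6]=[CH:7]\N`, the bond N1-H6 has to be made, and the bonds C6-H6 and C7-C4 have to be broken. By its class are meant the steps of two public data sets, computed anew, that share its pattern of bonds formed, broken and changed in order between the same elements.

What is the reactant? `[H]/[N:1]=[C:9](\N)[CH2:4][CH:7](N)[CH2:6]C` is a single open chain with an amidine at one end. C9 is double-bonded to N1 and carries an amino group and the methylene carbon C4. N1 bears one hydrogen. C4 bears two hydrogens and is bonded to C7. C7 bears a second amino group and one hydrogen, and it is bonded to C6. C6 is a methylene carbon, with H6 as one of its two hydrogens, and it carries the terminal methyl group.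

Where does the hydrogen go? H6 passes from carbon to nitrogen: C6-H6 breaks and N1-H6 forms.

Where is the chain cut? C7-C4 breaks, and one molecule becomes two.

What is new in the fragment that holds C9? C9-C4 rises to a double bond and C9-N1 drops to a single bond. This gives `[CH2:4]=[C:9](N)[NH2:1]`, in which C9 bears two amino groups, N1 being one of them, and C4 is a methylene end.

What is new in the other fragment? C7-C6 rises to a double bond. This gives `C/[CH:6]=[CH:7]\N`, in which C7 keeps its amino group and C6 its methyl group, each carbon with one hydrogen, and the two groups stand cis as drawn.

Which atoms take part? At the saddle point the reacting atoms N1, C9, C4, C7, C6 and H6 form a ring of six atoms.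

Both barriers are electronic energies in the gas phase, counted from the minimum at the reactant end of the path, on geometries from B3LYP-D3(BJ)/def2-SVP. At B3LYP/def2-SVP this step's barrier is 49.1 kcal/mol, at B3LYP-D3(BJ)/def2-SVP 48.4 kcal/mol: a move by -0.7 kcal/mol. Eight of ten of the 41 steps of its class computed alike show a move between -1.3 kcal/mol and -0.3 kcal/mol, with a median of -0.8 kcal/mol: this step lies inside that span. The barrier at B3LYP/def2-SVP with the class's median added came within 0.5 kcal/mol of the barrier at B3LYP-D3(BJ)/def2-SVP in eight of ten or more of these steps: allow for as much on a next step of the class. For this step the sum is 48.3 kcal/mol and the barrier at B3LYP-D3(BJ)/def2-SVP 48.4 kcal/mol: 0.1 kcal/mol apart, within the allowance; taken as it is, the barrier at B3LYP/def2-SVP misses that at B3LYP-D3(BJ)/def2-SVP by 0.7 kcal/mol; this step is itself among the 41 steps counted.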